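`O=[C:5]1[C@@H:6]2C[C@@H](c3ccc(Br)cc3)[C@@H:2]([CH:9]=[CH:1]2)[O:8]1`

C6-C5 and C2-O8 are the bonds at issue in `O=[C:5]1[C@@H:6]2C[C@@H](c3ccc(Br)cc3)[C@@H:2]([CH:9]=[CH:1]2)[O:8]1>>O=[C:5]=[O:8].Brc1ccc([C@@H]2C[CH:6]=[CH:1][CH:9]=[CH:2]2)cc1`. The step drawn here, read from left to right, is a retro-Diels-Alder loss of carbon dioxide from the bicyclic adduct of a 2-pyrone and an alkene. The reactant is a single bicyclic molecule with two bridgehead carbons, C6 and C2, and three bridges of two atoms each run between them. One bridge is a cyclic ester group: C5 is joined to C6, carries a carbonyl oxygen and is singly bonded to O8, and O8 is joined to C2. A second bridge is an alkene unit, with C1 joined to C6, C9 joined to C2, and a double bond between C1 and C9. The third bridge is saturated: a methylene group stands on C6, and on C2 stands a carbon that carries a para-bromophenyl group. Any two bridges form a six-membered ring with the bridgeheads. The ring that lacks C5 and O8 is all carbon, and it remains in the product.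

Reading the drawing from left to right, C6-C5 breaks and C2-O8 breaks in the same step. No atoms that are unbonded in the reactant become bonded in the products. O8-C5 rises to a double bond, so the departing unit of C5, O8 and the carbonyl oxygen is `O=C=O`, with two carbon-oxygen double bonds. Within the remaining ring, C6-C1 rises to a double bond. C9-C2 rises to a double bond as well, and C1-C9 drops to a single bond. The diene product is `Brc1ccc([C@H]2[CH:2]=[CH:9][CH:1]=[CH:6]C2)cc1`, whose ring runs from the methylene carbon through C6, C1, C9 and C2 to the aryl-bearing carbon.

At the reacting atoms, the substitution is sparse. C6, C1, C9 and C2 each carry one hydrogen, and C5 carries none. The para-bromophenyl group stands on no reacting atom; its carbon is the direct neighbour of C2. The methylene group is the corresponding neighbour of C6. Both of these saturated carbons keep their saturated character in the product.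

At B3LYP-D3(BJ)/def2-SVP in the gas phase: electronic energies, counted from the minimum at the reactant end of the path; a bond's progress is the share made of its change in Wiberg bond order between the path's two ends. 31.6 kcal/mol is the barrier, -8.1 kcal/mol the reaction energy. The saddle point in numbers: C6-C5 1.78 Å (bond order 0.60) and C2-O8 2.20 Å (bond order 0.26). On the mean the two breaking bonds have come 54% of their way at the saddle point; the 246 steps of its class computed alike show a median of 54%, eight of ten between 53% and 55%: this step lies at that median. These steps split at their median reaction energy, -9.5 kcal/mol: the more downhill half has its saddle points at a median of 54%, the other half at 54%: within a point of each other: in this class the two halves do not part; this step is of the less downhill half. Three classes, computed alike and ordered by their median reaction energies, each with that median and, behind it, the median of how far the bonds have come at its saddle points: a 1,3-dipolar cycloaddition of a nitrile oxide to an alkyne, 158 steps: -76.0 kcal/mol, 18%; this step's class, 246 steps: -9.5 kcal/mol, 54%; a 1,3-silyl shift of an allylsilane, 181 steps: +4.2 kcal/mol, 51%. In 0 of every 100 steps of this step's class the bond that stands in C6-C5's place is further along at the saddle point than the one in C2-O8's, in 100 the other way round; in 0 the two are level or no call can be made; in this step C2-O8 is the further along. A next step of this step's class has one point to allow for around the class's median: eight of ten or more of its steps keep within that. With the geometries unchanged, a better level, ωB97M-V/def2-TZVP, gives this step a barrier of 38.6 kcal/mol.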